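For `CC(C)(C)O[C@H:3]1[CH:8]=[CH:7][S:2]1>>CC(C)(C)O/[CH:3]=[CH:8]/[CH:7]=[S:2]`, how far does S2-C3 have to stretch before the ring lets go?

The step drawn here, read from left to right, is a four-electron ring opening of a 2H-thiete.

Reading the drawing first. On the left sits a four-membered ring of S2, C3, C8 and C7, with the double bond between C7 and C8 and a tert-butoxy group on C3. On the right is an open chain, with the oxygen still on C3 and sulfur now at the far end. One bond breaks, S2-C3, and none forms. In the drawing, C7-C8 drops to a single bond, while C8-C3 and S2-C7 each rise to a double bond. So the tert-butoxy group sits directly on one end of the breaking bond.

Things to check: how much of the breaking bond is gone at the transition state? Have S2-C7, C8-C3 and C7-C8 moved along with it? Which end of S2-C3 takes up electrons as it stretches? How high is the climb, and where does the step end?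

Note for later reading: bond orders are Wiberg bond orders in the IAO basis and charges are IAO charges, at B3LYP-D3(BJ)/def2-SVP.

Length comes first. The path starts from S2-C3 at 1.97 Å at the reactant end of the path and reaches S2-C3 at 2.45 Å at the transition state. That stationary point has a single imaginary frequency of 256i cm-1. On progress, S2-C3 has covered 49% of the way to its product bond order at the transition state, and the structure carries a bond order of 0.50 for S2-C3. The neighbouring bonds in that same structure come out as a bond order of 1.30 for S2-C7, a bond order of 1.15 for C8-C3 and a bond order of 1.66 for C7-C8. The transition state is central, and along the path the bonds change in one stage.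

Now the two ends of the stretching bond. Sulfur goes from 0.01 e on S2 at the reactant end of the path to -0.18 e on S2 at the transition state. Its carbon partner goes from 0.07 e on C3 at the reactant end of the path to 0.17 e on C3 at the transition state.

On to energies, with one convention for all of them: unless the sentence names something else, read every energy as electronic energy at ωB97M-V/def2-TZVP on geometries from B3LYP-D3(BJ)/def2-SVP in the gas phase and every barrier as measured from the reactant at its lowest located minimum. How high is the climb? The calculation gives an 11.5 kcal/mol barrier in electronic energy above the reactant at its lowest located minimum at ωB97M-V/def2-TZVP//B3LYP-D3(BJ)/def2-SVP in the gas phase. Where does the step end? The open chain comes in with a -10.4 kcal/mol reaction energy in electronic energy between the reactant and the product, each at its lowest located minimum at ωB97M-V/def2-TZVP//B3LYP-D3(BJ)/def2-SVP in the gas phase.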